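Notes to self on a swap of two groups between neighbouring carbons. What the forecaster could see: the two drawn structures, the four bonds that change, the method and the medium. What it could not see: any number from the calculation, so no energy, no distance at the saddle point, no bond order.

The reactant is `N[NH:9][CH2:8][C@@H:1](N)[OH:4]` and the product is `N[NH:9][C@@H:1](N)[CH2:8][OH:4]`. In the reactant C1 carries an amino group and the hydroxyl oxygen O4, and its neighbour C8 is a methylene carbon bonded to the hydrazine nitrogen N9. In the product the two groups have changed places. N9 is bonded to C1, and O4 is bonded to C8. Four bonds change between the two pictures. C1-N9 forms and C8-O4 forms. C1-O4 breaks and C8-N9 breaks. The four reacting atoms C1, O4, C8 and N9 form a ring of four atoms at the transition state.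

Now the forecast, retold briefly. The forecaster pictured both O4 and N9 bridging the two carbons at once in a tight four-centre core. It reasoned that each migrating group would have to hold its old carbon and reach for the new one with the same electron pairs. The forecaster thought that this would make the exchange intrinsically very costly. It thought that no charge separation would be available to bring the cost down. The forecaster argued that the amino group on C1 could support positive character at C1 as the bond to oxygen stretches, and it reasoned that the lone pair on N9 should ease the approach of N9 to C1. It judged that O4 would be the weaker nucleophile toward C8, and it thought that C8 would get no help from its hydrogens. The forecaster concluded that these effects would give only some relief, so the barrier was expected to stand well above those of ordinary polar steps.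

On the position of the transition state, the forecaster reasoned that both sides keep the same kinds of bonds, so the reaction energy should be close to zero. From that, and from the symmetry of the exchange, it inferred that the transition state would be central. The forecaster expected the two partial bonds at C1 to have nearly the same length, and it expected the forming bond to nitrogen to be the slightly longer one.

Then the calculation, geometry before anything else. The saddle point has C1-N9 at 2.22 Å and C8-O4 at 2.01 Å and C1-O4 at 2.30 Å and C8-N9 at 1.94 Å at the transition state. The guess that C1-N9 would be slightly longer than C1-O4 does not hold: it is the shorter of the two. For the oxygen and its two carbons, C8-O4 at the transition state, 2.01 Å, is shorter than C1-O4, 2.30 Å.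

Before bond orders, the convention: the bond orders are of Wiberg's kind, in the IAO basis and the charges are IAO charges, at B3LYP-D3(BJ)/def2-SVP on the data set's geometries. For the two forming bonds, the bond order of C1-N9 at the transition state, 0.30, and that of C8-O4, 0.34, are about the same. For the two breaking bonds, the bond order of C1-O4 at the transition state, 0.16, is smaller than that of C8-N9, 0.42. On how far each bond at C1 has changed: C1-N9 has made 28% of its change in bond order at the transition state, and C1-O4 has made 86% of its change in bond order. At C8: C8-O4 has made 33% of its change in bond order, and C8-N9 has made 60% of its change in bond order. Averaged over the set, the four forming and breaking bonds have made 52% of their change in bond order on average. The charges give a charge of -0.80 e on O4 and a charge of 0.11 e on C1.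

Energies next, with the convention up front: the level is B3LYP-D3/TZVP in the gas phase and the energies are given in electronic energy, unless something else is named; a barrier is counted from the reactant as the data set optimised it on its own. The RGD1 data set gives the energies, at B3LYP-D3/TZVP; ours, on the set's geometries, are the bond orders and charges, at B3LYP-D3(BJ)/def2-SVP; the set assigned the saddle point to this reaction with a trained classifier, and it reports no path followed from it at a DFT level. For the forward direction the calculation gives a barrier of 79.0 kcal/mol in electronic energy at B3LYP-D3/TZVP in the gas phase (above the reactant as the data set optimised it on its own). Between the two sides it gives a reaction energy of 2.1 kcal/mol in electronic energy at B3LYP-D3/TZVP in the gas phase (between the molecules of the two sides, each as the data set optimised it on its own). For the way back it gives a 76.9 kcal/mol reverse barrier in electronic energy at B3LYP-D3/TZVP in the gas phase (above the product as the data set optimised it on its own).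

Verdicts, item by item. On the barrier: the blind forecast of 70.0 kcal/mol for the barrier in electronic energy at B3LYP-D3/TZVP in the gas phase (above the reactant as the data set optimised it on its own) was 9.0 kcal/mol too low. On the position of the transition state: the blind forecast that the transition state would be central holds: this is a central transition state. On the forming bond at C1: the blind forecast of 2.05 Å for C1-N9 at the transition state was 0.17 Å too short. On the breaking bond at C1: the forecast of 2.00 Å for C1-O4 was 0.30 Å too short.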